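`Fc1ccccc1CC[S@H+:6][SiH2-:9]>>Fc1ccccc1CC[S:6][SiH3:9]`

`COc1cccc(CC[S@@H+:6][SiH2-:9])c1>>COc1cccc(CC[S:6][SiH3:9])c1`

The two reactions shown share their class: either one, taken from left to right as drawn, is a shift of a hydrogen from sulfur to silicon in the Lewis adduct of a silylene with a single thiol molecule, the second half of the insertion into the S-H bond, computed in the gas phase.

Same in both members: the reacting end, a sulfur S6 bonded to a silicon Si9, with S6 tied through a chain of two methylene carbons to a benzene ring. Left-hand side of each reaction: one molecule, where S6 carries H6 and a formal positive charge, and Si9 carries two hydrogens and a formal negative charge. Right-hand side: again one molecule, with no formal charges; S6 has no hydrogen, and Si9 has three, the former H6 among them. Bonds, for both reactions: the Si9-H6 bond is new on the right-hand side, and the S6-H6 bond is gone.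

What differs is the ring substituent. The 2-fluorophenyl member has a fluorine on the ring carbon next to the one bearing the chain; the 3-methoxyphenyl member has a methoxy group on a ring carbon with one ring carbon between it and the one bearing the chain. On both sides of each reaction that group sits further off from the reacting atoms: the two methylene carbons and ring carbons lie between it and S6, and Si9 lies beyond S6.

Neither kind of energy has structures of its own: structures and harmonic frequencies are those of B3LYP-D3(BJ)/def2-SVP; one definition serves both members: right-hand side less left-hand side, taken between the reactant and the product, each at its lowest located minimum; only the kind of energy changes; level and medium stay B3LYP-D3(BJ)/def2-SVP and the gas phase; reaction energies are ranked with their signs, the more negative being the lower, and not ranked at 1.0 kcal/mol or less apart; in the zero-point-corrected energy each molecule's electronic energy is raised by the zero-point energy of its harmonic vibrations.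

The reaction energies in electronic energy are -40.3 kcal/mol (the 2-fluorophenyl member) and -43.9 kcal/mol (the 3-methoxyphenyl member); the 3-methoxyphenyl member's reaction energy is the lower of the two, by 3.6 kcal/mol.

The 2-fluorophenyl member's reaction energy in the zero-point-corrected energy amounts to -39.6 kcal/mol, the 3-methoxyphenyl member's to -42.9 kcal/mol; the two differ by 3.3 kcal/mol, with the 3-methoxyphenyl member the lower.

On paper, the 3-methoxyphenyl member's reaction forwards and the 2-fluorophenyl member's backwards add up to an exchange, whose energy is the 3-methoxyphenyl member's reaction energy less the 2-fluorophenyl member's.

Between electronic energy and the zero-point-corrected energy the shifts in reaction energy are +0.7 kcal/mol for the 2-fluorophenyl member, +1.0 kcal/mol for the 3-methoxyphenyl member: the difference goes from -3.6 kcal/mol to -3.3 kcal/mol, a change of 0.3 kcal/mol.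

For 123 counted pairs from 117 reactions of the class, by size, reaction energies shift by 0.8 kcal/mol in the median and differences change by 0.1 kcal/mol; eight in ten differences change by no more than 0.2 kcal/mol; of 60 pairs with a lower member in electronic energy, that member is still the lower in the zero-point-corrected energy in 54, the other one in none, and the call is too close in 6; this pair was itself counted for the class.

On a further pair from this class, take the difference in the zero-point-corrected energy to be its value in electronic energy: within 0.2 kcal/mol of that value eight times out of ten; the ranking is kept in 54 of 60 ranked pairs; a difference changes by 0.1 kcal/mol in the median, a reaction energy on its own shifts by 0.8 kcal/mol: at least twice as much; the counts compare one setting with the other and give no verdict on the harmonic treatment.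

The rule, applied to this pair, misses by 0.3 kcal/mol, outside the 0.2 kcal/mol allowed; the ranking is the same both times: the 3-methoxyphenyl member lies lower in electronic energy and in the zero-point-corrected energy.

How often such an estimate holds was counted on some computed cases of the class; for further cases it may hold less often.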